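The bonds at stake in `COC(=O)[C:7]#[N+:1][N-:4]C.c1coc([C:3]#[N:9])n1>>COC(=O)[c:7]1[n:1][n:4](C)[c:3](-c2ncco2)[n:9]1` are C7-N9 and N4-C3. Both form in this step, and no bond is drawn as breaking outright. The step drawn here, read from left to right, is a 1,3-dipolar cycloaddition of a nitrile imine to a nitrile.

What does the reacting end of the molecule `C[N-:4][N+:1]#[C:7]C(=O)OC` look like? It is a chain of three atoms: C7, N1 and N4. C7 is joined to N1 by a triple bond, and N1 is singly bonded to N4. N1 carries the formal plus charge and N4 the formal minus charge. C7 bears a methyl ester group through its carbonyl carbon, N4 bears a methyl group, and N1 has no substituent.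

What does its partner `[N:9]#[C:3]c1ncco1` offer? It is an oxazole ring whose carbon between the ring oxygen and the ring nitrogen bears a cyano group. That group is the reacting part: C3 is its carbon, N9 its nitrogen, and a triple bond joins them.

Which atom meets which? The two ends of the chain meet the two ends of the cyano group: C7 bonds to N9, and N4 bonds to C3.

What is new in the product `COC(=O)[c:7]1[n:9][c:3](-c2ncco2)[n:4](C)[n:1]1`? The two new bonds close a five-membered ring of three nitrogens and two carbons, with no formal charge drawn on it. C7-N1 and N9-C3 are drawn as triple bonds in the reactants and as ring bonds in the product. C7 now bears the ester group between N1 and N9, C3 bears the oxazole ring between N4 and N9, and N4 bears its methyl group between N1 and C3.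

Counted from the separated molecules: electronic energies, gas phase, geometries from B3LYP-D3(BJ)/def2-SVP throughout. The barrier of this step: 9.6 kcal/mol at M06-2X/def2-TZVP; 7.6 kcal/mol at ωB97M-V/def2-TZVP; the move, -2.0 kcal/mol. Eight of ten of the 39 steps of its class computed alike show a move between -2.3 kcal/mol and -1.3 kcal/mol, with a median of -2.0 kcal/mol: this step lies inside that span. To estimate the barrier at ωB97M-V/def2-TZVP of a next step computed alike, take its barrier at M06-2X/def2-TZVP, add the median of the class and keep 0.7 kcal/mol as allowance; eight of ten or more of the counted steps lay inside. Two distances for this step: 2.0 kcal/mol between its barriers at M06-2X/def2-TZVP and at ωB97M-V/def2-TZVP as they stand, 0.0 kcal/mol once the median is added (7.6 kcal/mol): the latter is within the allowance. This step is itself among the 39 steps counted.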